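`N#C[C:3]1=[C:1](c2cccc(F)c2)[C@@H:4]2O[C@H:8]1[CH:9]=[CH:7]2`

Let us start with what stands on the board. The cyano group sits on C3 and the fluorophenyl group on C1, at the two ends of a ring double bond. Next to them, C4 and C8 each carry one hydrogen and share the bridging oxygen, and C7 and C9 form the second ring double bond. We write the step down: `N#C[C:3]1=[C:1](c2cccc(F)c2)[C@@H:4]2O[C@H:8]1[CH:9]=[CH:7]2>>N#C[C:3]#[C:1]c1cccc(F)c1.o1[cH:4][cH:7][cH:9][cH:8]1`. The step drawn here, read from left to right, is a retro-Diels-Alder loss of an alkyne from a 7-oxanorbornadiene to a furan. Reading the two sides, C4-C1 and C8-C3 break, and C3-C1 rises to a triple bond. In the five-membered ring, C4-C7 and C9-C8 rise to double bonds, and C7-C9 drops to a single bond.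

How hard should this be? The forecaster reasoned that the cyano and fluorophenyl groups would ease the climb by conjugating with the emerging alkyne. It expected that regaining the furan would help already on the way to the saddle point. The forecaster argued that both breaking bonds would still have to stretch before the furan could pay off. For the overall energy, the forecaster reasoned that the new alkyne pi bond, the furan and the opened bicycle should nearly repay the two lost sigma bonds.

Now we need a convention for the numbers. The level is ωB97M-V/def2-TZVP//B3LYP-D3(BJ)/def2-SVP in the gas phase and the energies are given in electronic energy, unless something else is named; a barrier is counted from the reactant at its lowest located minimum. The calculation finds a barrier in electronic energy above the reactant at its lowest located minimum at ωB97M-V/def2-TZVP//B3LYP-D3(BJ)/def2-SVP in the gas phase that comes to 39.7 kcal/mol. On the height of this climb, the blind forecast of 29.0 kcal/mol for the barrier in electronic energy above the reactant at its lowest located minimum at ωB97M-V/def2-TZVP//B3LYP-D3(BJ)/def2-SVP in the gas phase came out 10.7 kcal/mol too low.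

Let us walk along the kinds of energy. The next rung of our ladder is a barrier in electronic energy with zero-point energy above the reactant at its lowest located minimum at ωB97M-V/def2-TZVP//B3LYP-D3(BJ)/def2-SVP in the gas phase that comes to 37.4 kcal/mol. The rung beyond it is a barrier in enthalpy above the reactant at its lowest located minimum at ωB97M-V/def2-TZVP//B3LYP-D3(BJ)/def2-SVP in the gas phase that comes to 37.9 kcal/mol. The free energy of activation is the gap in free energy between the transition state and the reactant, with thermal motion and entropy included alongside the electronic energy. Our ladder then reaches a barrier in free energy (harmonic, 1 atm) above the reactant at its lowest located minimum at ωB97M-V/def2-TZVP//B3LYP-D3(BJ)/def2-SVP in the gas phase that comes to 36.5 kcal/mol. Treating the low modes in the other way, we write a barrier in free energy (low modes after Grimme, 1 atm) above the reactant at its lowest located minimum at ωB97M-V/def2-TZVP//B3LYP-D3(BJ)/def2-SVP in the gas phase that comes to 36.7 kcal/mol. With the other standard state, the board shows a barrier in free energy (harmonic, 1 M) above the reactant at its lowest located minimum at ωB97M-V/def2-TZVP//B3LYP-D3(BJ)/def2-SVP in the gas phase that comes to 36.5 kcal/mol.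

Now the structures stay as they are and the method changes. With the saddle point and the minima on both sides kept as optimised at B3LYP-D3(BJ)/def2-SVP, the barrier in electronic energy above the reactant at its lowest located minimum in the gas phase comes to 32.9 kcal/mol at B3LYP-D3(BJ)/def2-SVP, 33.2 kcal/mol at B3LYP/6-31G(d), 33.8 kcal/mol at B3LYP-D3(BJ)/6-31G(d), 35.5 kcal/mol at M06-2X/def2-TZVP and 39.7 kcal/mol at ωB97M-V/def2-TZVP.

Last on the board come the continuum models. Going from the gas phase to the SMD (solvation model based on density) continuum model of acetonitrile at B3LYP-D3(BJ)/def2-SVP, in electronic energy, moves the barrier, counted from the reactant at its lowest located minimum, by 0.1 kcal/mol, which counts as about the same, and going from the gas phase to the SMD (solvation model based on density) continuum model of toluene at B3LYP-D3(BJ)/def2-SVP, in electronic energy, moves the barrier, counted from the reactant at its lowest located minimum, by 0.2 kcal/mol, which counts as about the same.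

We close on where the step leads. The step has a 13.8 kcal/mol reaction energy in electronic energy between the minima at the two ends of the path at ωB97M-V/def2-TZVP//B3LYP-D3(BJ)/def2-SVP in the gas phase. The fragments have an 18.0 kcal/mol reaction energy in electronic energy between the separate, relaxed molecules of the two sides at ωB97M-V/def2-TZVP//B3LYP-D3(BJ)/def2-SVP in the gas phase. The blind forecast of 2.0 kcal/mol for the reaction energy in electronic energy between the separate, relaxed molecules of the two sides at ωB97M-V/def2-TZVP//B3LYP-D3(BJ)/def2-SVP in the gas phase came out 16.0 kcal/mol too low.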